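`Cl[C:3]1=[CH:4][C@H:8]([SiH3:5])[CH:9]=[CH:2]1`

A: Take the ring as drawn. It has five carbons. The silyl group sits on C8, which also carries one hydrogen, and the ring neighbours of C8 are C4 and C9. The chlorine sits on C3, which is bonded to C4 and C2, and C2 is bonded to C9.

B: So C4 and C9 are the two ring carbons next to the silyl-bearing carbon. What is the step?

A: Here it is, with labels: `Cl[C:3]1=[CH:4][C@H:8]([SiH3:5])[CH:9]=[CH:2]1>>Cl[C:3]1=[CH:2][C@@H:9]([SiH3:5])[CH:8]=[CH:4]1`

B: Read it off for me. Which bonds change?

A: On the right-hand side the silyl group stands on C9. Si5-C9 forms and Si5-C8 breaks. In the ring, C8-C4 rises to a double bond, C2-C3 rises to a double bond, C9-C2 drops to a single bond and C3-C4 drops to a single bond.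

A: The step drawn here, read from left to right, is a [1,5]-sigmatropic shift of a silyl group around a cyclopentadiene ring.

B: Where do the geometries come from?

A: The saddle point and the minima on both sides were optimised at B3LYP-D3(BJ)/def2-SVP. Every other level is a single point on those geometries.

B: Then two questions are open. How high is the barrier at the geometry's own level, and what does each other level give for this saddle point?

A: Barriers are counted from the reactant at its lowest located minimum; unless something else is named they are given in electronic energy, in the gas phase, at B3LYP-D3(BJ)/def2-SVP. The calculation has a barrier in electronic energy above the reactant at its lowest located minimum at B3LYP-D3(BJ)/def2-SVP in the gas phase that comes to 14.5 kcal/mol.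

B: And at PBE0-D3(BJ)/def2-TZVP?

A: This saddle point has a barrier in electronic energy above the reactant at its lowest located minimum at PBE0-D3(BJ)/def2-TZVP//B3LYP-D3(BJ)/def2-SVP in the gas phase that comes to 11.6 kcal/mol.

B: And the next one?

A: That single point yields a barrier in electronic energy above the reactant at its lowest located minimum at ωB97X-D/def2-SVP//B3LYP-D3(BJ)/def2-SVP in the gas phase that comes to 14.5 kcal/mol.

B: And ωB97X-D/def2-TZVP?

A: Here the saddle point shows a barrier in electronic energy above the reactant at its lowest located minimum at ωB97X-D/def2-TZVP//B3LYP-D3(BJ)/def2-SVP in the gas phase that comes to 14.0 kcal/mol.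

B: Now the two sides of the step. What energy separates the reactant from the product?

A: The geometry's own level has a reaction energy of 0.0 kcal/mol in electronic energy between the separate, relaxed molecules of the two sides at B3LYP-D3(BJ)/def2-SVP in the gas phase. Next stands a reaction energy of 0.0 kcal/mol in electronic energy between the separate, relaxed molecules of the two sides at PBE0-D3(BJ)/def2-TZVP//B3LYP-D3(BJ)/def2-SVP in the gas phase. Then come a reaction energy of 0.0 kcal/mol in electronic energy between the separate, relaxed molecules of the two sides at ωB97X-D/def2-SVP//B3LYP-D3(BJ)/def2-SVP in the gas phase, and a reaction energy of 0.0 kcal/mol in electronic energy between the separate, relaxed molecules of the two sides at ωB97X-D/def2-TZVP//B3LYP-D3(BJ)/def2-SVP in the gas phase.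

B: Back to the barrier, then, with the shifts in the same order of levels.

A: Set against B3LYP-D3(BJ)/def2-SVP, PBE0-D3(BJ)/def2-TZVP//B3LYP-D3(BJ)/def2-SVP lowers the barrier, counted from the reactant at its lowest located minimum, by 2.9 kcal/mol, both in electronic energy in the gas phase.

B: The next one?

A: Set against B3LYP-D3(BJ)/def2-SVP, ωB97X-D/def2-SVP//B3LYP-D3(BJ)/def2-SVP moves the barrier, counted from the reactant at its lowest located minimum, by 0.0 kcal/mol, which counts as about the same, both in electronic energy in the gas phase.

B: And the last?

A: Set against B3LYP-D3(BJ)/def2-SVP, ωB97X-D/def2-TZVP//B3LYP-D3(BJ)/def2-SVP moves the barrier, counted from the reactant at its lowest located minimum, by 0.5 kcal/mol, which counts as about the same, both in electronic energy in the gas phase.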